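Which bonds have to be made and which broken as you read `C[C:9]1=[CH:2][C@H:4](Oc2ccccc2)[O:6]1>>C[C:9](/[CH:2]=[CH:4]/Oc1ccccc1)=[O:6]` from left to right? As drawn, from left to right, this step is a four-electron ring opening of a 2H-oxete. Start with what is gone: O6-C4 breaks, and the ring opens there. What is new on the product side? You find no pair of atoms bonded there that was unbonded on the left. The change lies in the bonds that remain: O6-C9 rises to a double bond, C2-C4 rises to a double bond, and C9-C2 drops to a single bond. What do you have on the left? The reactant is a four-membered ring of one oxygen and three carbons, with one carbon-carbon double bond in the ring. Now look at what the ring carries. C9 bears a methyl group, C2 bears one hydrogen, and C4, drawn as a stereocentre, bears one hydrogen and a phenoxy group. And on the right? The product is an open chain, a methyl ketone with its carbonyl group at C9 and O6. Its C2-C4 double bond is drawn trans, with C9 and the phenoxy oxygen on opposite sides. The two levels differ in how the energy is computed, not in the structures: the geometries are those of B3LYP-D3(BJ)/def2-SVP; electronic energies in the gas phase are used throughout; each reaction energy is taken between the reactant and the product, each at its lowest located minimum. At B3LYP-D3(BJ)/def2-SVP this step's reaction energy is -27.8 kcal/mol; at ωB97M-V/def2-TZVP it is -23.1 kcal/mol, a shift of +4.7 kcal/mol. Among the 319 steps counted for this class, the same change of level shifts the reaction energy by +4.3 kcal/mol in the median, by +2.6 kcal/mol to +5.8 kcal/mol in eight of ten; among those counted, this step lies inside that span. Given a further step of the class, add 4.3 kcal/mol to its reaction energy at B3LYP-D3(BJ)/def2-SVP to estimate the one at ωB97M-V/def2-TZVP, with a margin of 1.7 kcal/mol, as far as that span reaches from the median; what the margin covers is the shift's spread among the counted steps, not the error of either level. On this step: -27.8 kcal/mol plus 4.3 kcal/mol gives -23.5 kcal/mol, against -23.1 kcal/mol at ωB97M-V/def2-TZVP; the two values lie 0.4 kcal/mol apart, inside the margin.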